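Study notes on one saddle point across levels; the step as drawn: `Fc1cc(F)cc([C:4]#[N+:5][N-:3][C:2]2=[C:10]([CH3:9])CCC2)c1>>Fc1cc(F)cc(/[CH:4]=[N:5]/[N:3]=[C:2]2/CCC[C:10]2=[CH2:9])c1`. C4 carries a phenyl ring with two fluorines and is bonded to N5, which is bonded to N3. N5 bears the formal plus charge and N3 the formal minus. N3 is bonded to C2, a carbon of a five-membered carbocycle. C10, the ring neighbour of C2, carries the methyl group C9, and H9 is one of the methyl hydrogens. On the right, the former H9 stands on C4, so H9-C9 breaks and H9-C4 forms. C9-C10 rises to a double bond and so does C2-N3, while C10-C2 drops to a single bond. N5-C4 is drawn triple on the left and double on the right. The formal charges are gone on the right, and the five-membered ring is still there.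

The step drawn here, read from left to right, is a [1,6] shift of hydrogen from a methyl group, cis to the dipole on the far carbon of the vinyl group, to the nitrile carbon of an N-vinyl nitrile imine, giving an azine. This shift is one of two rival steps of this nitrile imine, and this calculation does not show it to beat the other, ring closure to a 4H-pyrazole.

Two open questions for me: how high is the saddle point above the reactant, and how far does that number differ from level to level? The saddle point and the minima on both sides were optimised at B3LYP-D3(BJ)/def2-SVP, and every other level below is a single point on those geometries. The level is B3LYP-D3(BJ)/def2-SVP in the gas phase, the energies are given in electronic energy and a barrier is counted from the reactant at its lowest located minimum, unless something else is named. The step costs a barrier of 25.5 kcal/mol at B3LYP-D3(BJ)/def2-SVP in the gas phase, in electronic energy, above the reactant at its lowest located minimum. Its two ends are separated by a -21.7 kcal/mol reaction energy at B3LYP-D3(BJ)/def2-SVP in the gas phase, in electronic energy, between the reactant and the product, each at its lowest located minimum.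

Same basis set, dispersion term gone: what then? The calculation now has a barrier of 28.2 kcal/mol at B3LYP/def2-SVP//B3LYP-D3(BJ)/def2-SVP in the gas phase, in electronic energy, above the reactant at its lowest located minimum. For the two ends it has a -20.0 kcal/mol reaction energy at B3LYP/def2-SVP//B3LYP-D3(BJ)/def2-SVP in the gas phase, in electronic energy, between the reactant and the product, each at its lowest located minimum. At B3LYP-D3(BJ)/def2-SVP, in electronic energy, the D3(BJ) dispersion term lowers the barrier, counted from the reactant at its lowest located minimum, by 2.7 kcal/mol.

Now the basis set, with B3LYP-D3(BJ)/def2-TZVP as the next single point. This one comes to a barrier of 25.8 kcal/mol at B3LYP-D3(BJ)/def2-TZVP//B3LYP-D3(BJ)/def2-SVP in the gas phase, in electronic energy, above the reactant at its lowest located minimum. Its companion figure is a -23.1 kcal/mol reaction energy at B3LYP-D3(BJ)/def2-TZVP//B3LYP-D3(BJ)/def2-SVP in the gas phase, in electronic energy, between the reactant and the product, each at its lowest located minimum. From B3LYP-D3(BJ)/def2-SVP to B3LYP-D3(BJ)/def2-TZVP//B3LYP-D3(BJ)/def2-SVP the barrier, counted from the reactant at its lowest located minimum, moves by 0.3 kcal/mol: the two values count as about the same; both barriers are in electronic energy in the gas phase.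

Three other functionals remain, each with that same basis set. What does M06-2X/def2-TZVP give? On those geometries the calculation has a barrier of 29.4 kcal/mol at M06-2X/def2-TZVP//B3LYP-D3(BJ)/def2-SVP in the gas phase, in electronic energy, above the reactant at its lowest located minimum. The two ends come out with a -24.3 kcal/mol reaction energy at M06-2X/def2-TZVP//B3LYP-D3(BJ)/def2-SVP in the gas phase, in electronic energy, between the reactant and the product, each at its lowest located minimum. From B3LYP-D3(BJ)/def2-SVP to M06-2X/def2-TZVP//B3LYP-D3(BJ)/def2-SVP the barrier, counted from the reactant at its lowest located minimum, rises by 3.9 kcal/mol; both barriers are in electronic energy in the gas phase.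

Then ωB97X-D/def2-TZVP. Here the saddle point stands at a barrier of 26.1 kcal/mol at ωB97X-D/def2-TZVP//B3LYP-D3(BJ)/def2-SVP in the gas phase, in electronic energy, above the reactant at its lowest located minimum. Beside it goes a -26.1 kcal/mol reaction energy at ωB97X-D/def2-TZVP//B3LYP-D3(BJ)/def2-SVP in the gas phase, in electronic energy, between the reactant and the product, each at its lowest located minimum. From B3LYP-D3(BJ)/def2-SVP to ωB97X-D/def2-TZVP//B3LYP-D3(BJ)/def2-SVP the barrier, counted from the reactant at its lowest located minimum, moves by 0.6 kcal/mol: the two values count as about the same; both barriers are in electronic energy in the gas phase.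

Finally ωB97M-V/def2-TZVP. On the same geometries the calculation has a barrier of 25.8 kcal/mol at ωB97M-V/def2-TZVP//B3LYP-D3(BJ)/def2-SVP in the gas phase, in electronic energy, above the reactant at its lowest located minimum. For the two ends it gives a -29.3 kcal/mol reaction energy at ωB97M-V/def2-TZVP//B3LYP-D3(BJ)/def2-SVP in the gas phase, in electronic energy, between the reactant and the product, each at its lowest located minimum. From B3LYP-D3(BJ)/def2-SVP to ωB97M-V/def2-TZVP//B3LYP-D3(BJ)/def2-SVP the barrier, counted from the reactant at its lowest located minimum, moves by 0.3 kcal/mol: the two values count as about the same; both barriers are in electronic energy in the gas phase.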